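`COC(=O)c1ccc([CH2:5][CH2:7][O:9][CH:1]=[O:8])cc1>>COC(=O)c1ccc([CH:5]=[CH2:7])cc1.[O:9]=[CH:1][OH:8]`

`CCC[CH2:5][CH2:7][O:9][CH:1]=[O:8]>>CCC[CH:5]=[CH2:7].[O:9]=[CH:1][OH:8]`

Taken from left to right as drawn, the one reaction is an ester pyrolysis (syn elimination of an acid from a carboxylic or carbonic ester) and so is the other.

In the 4-(methoxycarbonyl)phenyl member and the propyl member alike, the left-hand side is a single formate ester: C5 is bonded to C7, C7 to O9, O9 to C1, and C1 carries O8 as its carbonyl oxygen. H5 sits on C5. The right-hand side of each reaction holds two molecules: an alkene whose double bond joins C5 and C7, and formic acid, which is one and the same molecule for both members. The H5-O8 bond is new on the right-hand side. The H5-C5 bond and the C7-O9 bond are gone. C5-C7 rises to a double bond, O9-C1 rises to a double bond, and C1-O8 drops to a single bond.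

The one group that is changed stands on C5. The 4-(methoxycarbonyl)phenyl member has a benzene ring there, with the methoxycarbonyl group on the ring position opposite C5. The propyl member has a straight chain of three carbons there. On each side of each reaction the group is bonded directly to C5, an atom whose bonds change: on the left-hand side to a saturated carbon of the ester's chain, on the right-hand side to an alkene carbon. On the right-hand side the group belongs to the alkene, and formic acid holds no part of it.

At neither level is a structure relaxed again: reactants and products stand as optimised at B3LYP-D3(BJ)/def2-SVP; a difference of 1.0 kcal/mol or less is too close to call; above that, the lower reaction energy is the more negative or less positive one; the four reaction energies are electronic energies, computed for the gas phase; both reaction energies are defined alike: the difference between the separate, relaxed molecules of the two sides, with the left-hand side subtracted.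

Taken at M06-2X/def2-TZVP, the reaction energy is 16.3 kcal/mol in the 4-(methoxycarbonyl)phenyl member's case and 18.2 kcal/mol in the propyl member's; the 4-(methoxycarbonyl)phenyl member's reaction energy is the lower of the two, by 1.9 kcal/mol.

At ωB97M-V/def2-TZVP the 4-(methoxycarbonyl)phenyl member shows a reaction energy of 16.2 kcal/mol, the propyl member one of 17.6 kcal/mol, so that the 4-(methoxycarbonyl)phenyl member lies 1.4 kcal/mol lower.

The propyl member's reaction energy less the 4-(methoxycarbonyl)phenyl member's equals the energy of an exchange on paper, in which the propyl member's reaction runs forwards and the 4-(methoxycarbonyl)phenyl member's backwards.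

Putting ωB97M-V/def2-TZVP in place of M06-2X/def2-TZVP shifts the 4-(methoxycarbonyl)phenyl member's reaction energy by -0.1 kcal/mol and the propyl member's by -0.6 kcal/mol; the difference was +1.9 kcal/mol and becomes +1.4 kcal/mol: a change of 0.5 kcal/mol.

Within the class (153 counted pairs from 163 reactions), a reaction energy shifts by 0.3 kcal/mol in the median, a difference by 0.2 kcal/mol (sizes only); eight in ten differences change by 0.6 kcal/mol at most; 79 pairs can be ranked at M06-2X/def2-TZVP, and at ωB97M-V/def2-TZVP the ranking is unchanged in 71, reversed in none and lost, as too close, in 8; this pair was itself counted.

If a further pair from the class is to be judged, estimate the difference at ωB97M-V/def2-TZVP by the one at M06-2X/def2-TZVP; eight times out of ten the two lie within 0.6 kcal/mol; of the 79 ranked pairs the ranking survives in 71; single reaction energies are shifted more, but less than twice as much: 0.3 kcal/mol against 0.2 kcal/mol in the median; agreement between the two settings is counted; the accuracy of either level is a separate matter.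

Carried over unchanged, this pair's difference would be off by 0.5 kcal/mol, within the 0.6 kcal/mol allowed; the 4-(methoxycarbonyl)phenyl member stays the lower member, at M06-2X/def2-TZVP and at ωB97M-V/def2-TZVP.

How often such an estimate holds was counted on some computed cases of the class; for further cases it may hold less often.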